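`CC(=O)[CH:8]=[N+:7]=[N-:6].C[C:1]#[C:5]c1cccnc1`

How high is the barrier of the step below, and which number does "the barrier" mean? The diazo carbon C8 carries an acetyl group and a hydrogen and is bonded to N7, with N6 at the end of the diazo unit; across the alkyne, C1 carries a methyl group and C5 a pyridine ring. The step as drawn is `CC(=O)[CH:8]=[N+:7]=[N-:6].C[C:1]#[C:5]c1cccnc1>>CC(=O)[C@@H:8]1[N:7]=[N:6][C:1](C)=[C:5]1c1cccnc1`. The step drawn here, read from left to right, is a 1,3-dipolar cycloaddition of a diazo compound to an alkyne. The new bonds are C8-C5 and N6-C1, C8-N7 drops to a single bond, and C1-C5 drops from a triple to a double bond. The product holds a ring of five atoms.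

The forecaster reasoned that the acetyl group would make the diazo carbon less nucleophilic and the addition slower. The forecaster reasoned that an internal alkyne would react more slowly than a terminal one. The two substituents should push the barrier somewhat above that of a simple diazo and acetylene pair. For the reaction energy, the forecaster reasoned that trading two pi bonds for two new bonds would be strongly downhill. The lost conjugation of the carbonyl with the diazo group should take something back.

The setting, unless another is named: electronic energy, ωB97M-V/def2-TZVP//B3LYP-D3(BJ)/def2-SVP, the gas phase, with a barrier measured from the separated molecules. In the calculation the step has a 20.7 kcal/mol barrier at ωB97M-V/def2-TZVP//B3LYP-D3(BJ)/def2-SVP in the gas phase, in electronic energy, above the separated molecules. The blind forecast of 21.0 kcal/mol for the barrier in electronic energy above the separated molecules at ωB97M-V/def2-TZVP//B3LYP-D3(BJ)/def2-SVP in the gas phase came out 0.3 kcal/mol too high, which counts as a hit.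

The free energy of activation is the difference in Gibbs free energy between the saddle point and the separated reactants, at a given temperature and standard state. Passing to zero-point energy, the step has a 21.5 kcal/mol barrier at ωB97M-V/def2-TZVP//B3LYP-D3(BJ)/def2-SVP in the gas phase, in electronic energy with zero-point energy, above the separated molecules. Enthalpy gives a 21.0 kcal/mol barrier at ωB97M-V/def2-TZVP//B3LYP-D3(BJ)/def2-SVP in the gas phase, in enthalpy, above the separated molecules. In free energy the step has a 35.1 kcal/mol barrier at ωB97M-V/def2-TZVP//B3LYP-D3(BJ)/def2-SVP in the gas phase, in free energy (harmonic, 1 atm), above the separated molecules. Changing the standard state alone gives a 33.2 kcal/mol barrier at ωB97M-V/def2-TZVP//B3LYP-D3(BJ)/def2-SVP in the gas phase, in free energy (harmonic, 1 M), above the separated molecules. The low-mode treatment gives a 35.5 kcal/mol barrier at ωB97M-V/def2-TZVP//B3LYP-D3(BJ)/def2-SVP in the gas phase, in free energy (low modes after Grimme, 1 atm), above the separated molecules. With the low modes and the standard state both changed, the step has a 33.7 kcal/mol barrier at ωB97M-V/def2-TZVP//B3LYP-D3(BJ)/def2-SVP in the gas phase, in free energy (low modes after Grimme, 1 M), above the separated molecules.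

The level of theory is the next thing to vary. Keeping the structures of the saddle point and of the minima on both sides as B3LYP-D3(BJ)/def2-SVP gave them, the barrier in electronic energy above the separated molecules in the gas phase is 16.7 kcal/mol at B3LYP-D3(BJ)/def2-SVP, 15.3 kcal/mol at B3LYP-D3(BJ)/6-31G(d), 19.8 kcal/mol at B3LYP-D3(BJ)/def2-TZVP, 23.2 kcal/mol at M06-2X/def2-TZVP and 20.7 kcal/mol at ωB97M-V/def2-TZVP. Taken one at a time, with B3LYP-D3(BJ)/def2-SVP as the reference, B3LYP-D3(BJ)/6-31G(d)//B3LYP-D3(BJ)/def2-SVP gives a barrier, counted from the separated molecules, that is 1.4 kcal/mol lower, in electronic energy in the gas phase. On the same footing, with B3LYP-D3(BJ)/def2-SVP as the reference, B3LYP-D3(BJ)/def2-TZVP//B3LYP-D3(BJ)/def2-SVP gives a barrier, counted from the separated molecules, that is 3.1 kcal/mol higher, in electronic energy in the gas phase. Lastly, with B3LYP-D3(BJ)/def2-SVP as the reference, M06-2X/def2-TZVP//B3LYP-D3(BJ)/def2-SVP gives a barrier, counted from the separated molecules, that is 6.5 kcal/mol higher, in electronic energy in the gas phase.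

Continuum solvent comes last. Going from the gas phase to a conductor-like polarizable continuum model of acetonitrile at B3LYP-D3(BJ)/def2-SVP, in electronic energy, raises the barrier, counted from the separated molecules, by 2.2 kcal/mol, and going from the gas phase to the SMD (solvation model based on density) continuum model of acetonitrile at B3LYP-D3(BJ)/def2-SVP, in electronic energy, raises the barrier, counted from the separated molecules, by 2.2 kcal/mol. In the other medium, going from the gas phase to a conductor-like polarizable continuum model of toluene at B3LYP-D3(BJ)/def2-SVP, in electronic energy, raises the barrier, counted from the separated molecules, by 1.2 kcal/mol, and going from the gas phase to the SMD (solvation model based on density) continuum model of toluene at B3LYP-D3(BJ)/def2-SVP, in electronic energy, raises the barrier, counted from the separated molecules, by 1.8 kcal/mol.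

The step leads to the product. The path shows a reaction energy of -42.5 kcal/mol at ωB97M-V/def2-TZVP//B3LYP-D3(BJ)/def2-SVP in the gas phase, in electronic energy, between the minima at the two ends of the path. The geometry's own level gives a reaction energy of -38.0 kcal/mol at B3LYP-D3(BJ)/def2-SVP in the gas phase, in electronic energy, between the minima at the two ends of the path. The separate molecules give a reaction energy of -48.5 kcal/mol at ωB97M-V/def2-TZVP//B3LYP-D3(BJ)/def2-SVP in the gas phase, in electronic energy, between the separate, relaxed molecules of the two sides. The blind forecast of -38.0 kcal/mol for the reaction energy in electronic energy between the separate, relaxed molecules of the two sides at ωB97M-V/def2-TZVP//B3LYP-D3(BJ)/def2-SVP in the gas phase came out 10.5 kcal/mol too high.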